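The question is what the step `C[C@@H]1[C@@H]([Si](C)(C)C)[C@@H:5]2[CH:2]=[N:9][C@H:1]1[N:7]=[N:4]2>>C[C@@H]1[C@@H]([Si](C)(C)C)[CH:5]=[CH:2][N:9]=[CH:1]1.[N:4]#[N:7]` does to C5-N4 and N7-C1, the two bonds that have to break, and to the atoms around them. As drawn, from left to right, this step is a retro-Diels-Alder loss of dinitrogen from the bicyclic adduct of an azine and an alkene. The left side is one molecule, with C5 and C1 as its bridgehead carbons, each carrying one hydrogen. Three bridges of two atoms each join these carbons. In one bridge, N4 sits on C5 and N7 on C1, with a double bond between the two nitrogens. In the second, C2 sits on C5 and N9 on C1, with a double bond between C2 and N9. The third is a pair of saturated, unlabelled carbons: the one on C5 carries the trimethylsilyl group, and the one on C1 carries the methyl group. Each of these two carbons also has one hydrogen. The right side is two molecules. One is dinitrogen, in which N4-N7 rises to a triple bond. The other is a six-membered ring containing one nitrogen, N9. There, C5-C2 rises to a double bond, C1-N9 rises to a double bond, and N9-C2 drops to a single bond. No bond appears between atoms that were unbonded on the left side. Both levels are run on one set of geometries, from B3LYP-D3(BJ)/def2-SVP; by reaction energy is meant the difference between the separate, relaxed molecules of the two sides; the comparison is of electronic energies in the gas phase. For this step the calculation gives a reaction energy of -35.3 kcal/mol at B3LYP/def2-SVP and of -30.3 kcal/mol at B3LYP-D3(BJ)/def2-SVP; the shift is +5.0 kcal/mol. Among the 538 steps counted for this class, the same change of level shifts the reaction energy by +5.4 kcal/mol in the median, by +4.8 kcal/mol to +5.9 kcal/mol in eight of ten; this step, one of those counted, lies inside that span. On a further step of the class, add 5.4 kcal/mol to the value at B3LYP/def2-SVP, and the result estimates that step's reaction energy at B3LYP-D3(BJ)/def2-SVP, usually to within 0.6 kcal/mol, that span's farthest reach from its median; such a margin covers the move from one level to the other and says nothing of the error left at the second. Worked on this step, -35.3 kcal/mol plus 5.4 kcal/mol makes -29.9 kcal/mol; the value computed at B3LYP-D3(BJ)/def2-SVP is -30.3 kcal/mol; the difference, 0.4 kcal/mol, is inside the margin.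

How often such an estimate holds was counted on some computed cases of the class; for further cases it may hold less often.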